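Start with what sits on and next to the reacting atoms in the drawing: `C[N+:1]([C-:8](c1cccc([N+](=O)[O-])c1)[CH:3]=[CH2:7])=[CH2:2]>>C[N:1]1[C:8](c2cccc([N+](=O)[O-])c2)=[CH:3][CH2:7][CH2:2]1`. The step drawn here, read from left to right, is a 1,5-electrocyclisation of a C-vinyl azomethine ylide.

The reactant `[CH2:7]=[CH:3][C-:8](c1cccc([N+](=O)[O-])c1)[N+:1](=[CH2:2])C` carries its two formal charges on neighbouring atoms: plus on N1, minus on C8. N1 holds three groups. There is a methyl group, which takes no part in the change; there is a double bond to C2, a bare methylene end with two hydrogens; and there is a single bond to C8. C8 also holds three groups: N1, an aryl ring, and the vinyl group through C3. The aryl ring is a benzene ring with a nitro group in the meta position relative to C8, and both the ring and the nitro group stay untouched. C3 bears one hydrogen and a double bond to C7, and C7 is the second methylene end, again with two hydrogens. Counted along the chain, the drawing gives C2, N1, C8, C3, C7: five atoms in a row, with a methylene carbon at each terminus.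

The one bond that forms joins those two termini: C2-C7. No bond breaks. The other three changes are changes of bond order. N1-C2 drops to a single bond, C3-C7 drops to a single bond, and C8-C3 rises to a double bond.

The product `C[N:1]1[CH2:2][CH2:7][CH:3]=[C:8]1c1cccc([N+](=O)[O-])c1` has a new five-membered ring holding N1, C2, C7, C3 and C8. N1 is now neutral and keeps its methyl group, and C8 keeps the aryl ring and sits on the one double bond of the ring.

The geometries come from B3LYP-D3(BJ)/def2-SVP; the barriers, electronic energies in the gas phase, count from the reactant at its lowest located minimum. 11.3 kcal/mol at B3LYP/def2-SVP, 11.5 kcal/mol at B3LYP-D3(BJ)/def2-SVP: this step's barrier moves by +0.2 kcal/mol between the two. Over 49 steps of the class, computed alike, that change has a median of -0.5 kcal/mol; its middle eight tenths run from -1.0 kcal/mol to +0.1 kcal/mol: this step lies over the upper end of that span. A small median move, -0.5 kcal/mol: what counts on a next step of this class computed alike is the allowance, 0.6 kcal/mol around the barrier at B3LYP/def2-SVP with the median added: it held in eight of ten or more of these steps. This step's own sum, 10.8 kcal/mol, misses its barrier at B3LYP-D3(BJ)/def2-SVP by 0.7 kcal/mol: more than the allowance; taken as it is, the barrier at B3LYP/def2-SVP misses that at B3LYP-D3(BJ)/def2-SVP by 0.2 kcal/mol; this step is one of the 49 steps counted.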